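`CC(=O)[C:2]1=[CH:3][C:5](=O)[C:7]1(C)C`

An acetyl group sits on C2 and two methyl groups sit on C7 in the reaction as drawn, `CC(=O)[C:2]1=[CH:3][C:5](=O)[C:7]1(C)C>>CC(=O)[C:2]([CH:3]=[C:5]=O)=[C:7](C)C`. The step drawn here, read from left to right, is an electrocyclic ring opening of a cyclobutenone to a vinylketene. The reactant `CC(=O)[C:2]1=[CH:3][C:5](=O)[C:7]1(C)C` has a ring of four atoms: C2 is bonded to C3 and C7, and C5 is bonded to C3 and C7. C2 and C3 share the ring's carbon-carbon double bond, and C3 bears one hydrogen. C5 is a ring carbonyl carbon, double-bonded to its oxygen, and C7 is a quaternary carbon with no hydrogen. In the step, C5-C7 breaks and the ring opens. C3-C5 rises to a double bond, C2-C7 rises to a double bond, and C2-C3 drops to a single bond. In the open-chain product `CC(=O)[C:2]([CH:3]=[C:5]=O)=[C:7](C)C`, C5 is the central carbon of a ketene unit and bears only C3 and its oxygen, C3 bears C2, C5 and its hydrogen, and C7 is now an alkene carbon, double-bonded to C2, which also bears C3 and the acetyl group. Measured from the reactant at its lowest located minimum, the two barriers share one level, B3LYP-D3(BJ)/def2-SVP in the gas phase, which also gave geometries and harmonic frequencies; in this class one molecule passes through the saddle point. At absolute zero the vibrations still hold energy, the zero-point energy; its change up to the saddle point corrects the electronic barrier. -1.7 kcal/mol: that is the correction of this step, whose barrier is 27.9 kcal/mol in electronic energy and 26.2 kcal/mol with zero-point energy. Among 649 steps of this class the correction runs from -1.9 kcal/mol to -1.5 kcal/mol in four cases of five, with -1.7 kcal/mol as its median; the step told here lies inside that range. For a further step of the class: its electronic barrier less 1.7 kcal/mol, margin 0.2 kcal/mol: enough in at least four of five counted steps. On this step the rule predicts 26.2 kcal/mol, the calculation finds 26.2 kcal/mol, 0.0 kcal/mol away, inside the margin.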